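`[Pd+:8](<-[OH:7][B-:5](O)([c:1]1ccc(F)cc1)[OH:2])([c:6]1c(cc(=O)n([C@@H](CC2CCCC2)C(=O)Nc2ccc(C)cn2)c1)S(=[O:3])(=O)C)<-[P:4](C)(c1ccccc1)C`

On both sides of the step, Pd8 keeps P4, keeps the pyridone ring through C6 and keeps O7, and that ring keeps its methyl sulfonyl group and its amide side chain on nitrogen. Here is the step: `[Pd+:8](<-[OH:7][B-:5](O)([c:1]1ccc(F)cc1)[OH:2])([c:6]1c(cc(=O)n([C@@H](CC2CCCC2)C(=O)Nc2ccc(C)cn2)c1)S(=[O:3])(=O)C)<-[P:4](C)(c1ccccc1)C>>[Pd:8](<-[P:4](c1ccccc1)(C)C)([c:1]1ccc(cc1)F)([c:6]1cn(c(=O)cc1S(C)(=O)=[O:3])[C@H](C(=O)Nc1ccc(C)cn1)CC1CCCC1)<-[OH:7][B:5]([OH:2])O`

What moves, then? C1 leaves B5 for Pd8. The step is a transmetalation from a bound boronate. Boron B5 carries three oxygens, O7 among them, and the fluorophenyl ring through C1. P4 belongs to dimethylphenylphosphine. At the start C1 is bound to B5 and already reaches the fourth site on Pd8. The energies and coordinates were produced by the neural network potential OrbMol v2.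

A forecaster, given the drawing alone, saw a charge-separated pair, a cationic palladium holding a tetrahedral borate through O7, with C1 already leaning on the metal opposite the phosphine. The forecaster reasoned that much of the reorganisation was already done, for the four-membered ring of Pd8, O7, B5 and C1 stood ready and C1 had only to slide across. The electron-poor pyridone ring with its sulfonyl group was judged to make the metal more electrophilic, and the fluoroaryl carbon was taken as a fair nucleophile on an already long, polarised bond to boron. The strained ring and the phosphine opposite the incoming carbon still had to cost something, and the forecaster settled on a modest barrier. At the transition state C1 was pictured bridging both centres, with the bond to palladium nearly formed and the bond to boron only partly stretched, an early-to-middle saddle. The end was judged neutral, with boron planar and the charges gone, a strong gain in the gas phase, partly offset by the weak donor at O7 and helped a little by H2 reaching sulfonyl O3. The forecaster committed to a clearly exothermic step.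

Now the calculation. Barriers start from the starting minimum, as gas-phase electronic energy. What does the climb cost? The step crosses an 8.0 kcal/mol barrier. The barrier rests on one starting conformer. The guess of 10.0 kcal/mol for the barrier lay 2.0 kcal/mol too high. Where does it end? The end lies 13.9 kcal/mol below the start, and the profile also holds a barrier of 21.9 kcal/mol for the way back. The forecast of -14.0 kcal/mol for end minus start lay 0.1 kcal/mol too low. The potential imitates ωB97M-V with def2-TZVPD.

Take the two moving bonds in turn. Pd8-C1 is 2.30 Å before the step, 2.17 Å at the transition state and 2.04 Å after the step. On the forming bond at the transition state the forecaster said 2.20 Å, which is 0.03 Å too long. Before the step C1-B5 is 1.66 Å, at the saddle point 1.98 Å. For the breaking bond at the saddle point the forecast stood at 1.93 Å, 0.05 Å too short.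

Next, look at the frame round the metal. Around Pd8, C1 faces P4 and O7 faces C6 in the transition state. The angle P4-Pd8-C1 is 177° at the saddle and 175° after the step. The angle Pd8-C1-B5 runs from 86° before the step to 77° at the saddle. Pd8-O7 passes from 2.09 Å before the step to 2.11 Å in the transition structure. Pd8-P4 passes from 2.23 Å through 2.27 Å at the transition state to 2.37 Å. Then turn to boron. At the transition state the total of the angles between the oxygens at B5 comes to 342°; it is 330° before the step and 360° after the step. Last, follow the hydroxyl on boron that carries H2, and the sulfonyl oxygen O3. H2···O3 is 3.4 Å before the step, 2.2 Å at the saddle and 1.9 Å after the step. No further arrangement of the groups round palladium was computed.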